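For the step `CC[S:5][O:1][CH2:2][C:8]#[C:4]CC#N>>CC[S@@:5](=[O:1])[C:4](CC#N)=[C:8]=[CH2:2]`, which bonds are made and broken, and where does this step stand among the steps of its class?

In the reactant `CC[S:5][O:1][CH2:2][C:8]#[C:4]CC#N`, S5 carries an ethyl group and a single bond to O1. O1 is joined to the methylene carbon C2, and C2 stands on C8, one end of the C4-C8 triple bond. C4, the other end, bears a cyanomethyl group: a methylene carbon with a cyano group on it.

The step drawn here, read from left to right, is a [2,3]-sigmatropic rearrangement of a propargylic sulfenate to an allenyl sulfoxide.

The reacting atoms S5, O1, C2, C8 and C4 form a ring of five atoms at the transition state. The product `[CH2:2]=[C:8]=[C:4](CC#N)[S@:5](=[O:1])CC` is an allene with the sulfoxide group on one of its ends. C2 is the methylene end of that allene, C8 is its middle carbon and bears no substituent, and C4 carries the cyanomethyl group and sulfur. S5 bears the ethyl group, O1 and C4, and its configuration is drawn as a defined one. One bond is new on the product side: C4-S5 forms. One bond is gone: C2-O1 breaks. The drawing has O1-S5 and C8-C2 as double bonds where the reactant has single bonds, and C4-C8 as a double bond where the reactant has a triple bond.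

Both levels are run on one set of geometries, from B3LYP-D3(BJ)/def2-SVP; by reaction energy is meant the difference between the reactant and the product, each at its lowest located minimum; the comparison is of electronic energies in the gas phase. At M06-2X/def2-TZVP this step's reaction energy is -3.0 kcal/mol; at ωB97M-V/def2-TZVP it is -6.0 kcal/mol: a shift of -3.0 kcal/mol. In this class, with 138 steps counted, the shift has its median at -2.6 kcal/mol; -3.4 kcal/mol to -1.9 kcal/mol holds eight of ten; this step is not among those counted; it lies inside that span. With a further step of this class in hand, the estimate of the reaction energy at ωB97M-V/def2-TZVP is the value at M06-2X/def2-TZVP less 2.6 kcal/mol, usually to within 0.8 kcal/mol (how far that span reaches from its median); such a margin covers the move from one level to the other and says nothing of the error left at the second. Worked on this step, -3.0 kcal/mol less 2.6 kcal/mol makes -5.6 kcal/mol; the value computed at ωB97M-V/def2-TZVP is -6.0 kcal/mol; the two values lie 0.4 kcal/mol apart, inside the margin; the rule aside, 3.0 kcal/mol separates the value at M06-2X/def2-TZVP from the value at ωB97M-V/def2-TZVP.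

How often such an estimate holds was counted on some computed cases of the class; for further cases it may hold less often.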